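Question: in the step `c1ccc(O[C:5]2=[CH:6][CH2:9][N:8]=[N:4][CH2:1]2)cc1>>c1ccc(O[C:5]([CH:6]=[CH2:9])=[CH2:1])cc1.[N:4]#[N:8]`, which bonds change between the labelled atoms, and what does its barrier come to in two kinds of calculation? A phenoxy group sits on C5, joined through its oxygen, and it is the one substituent on the ring of the reactant `[CH:6]1=[C:5](Oc2ccccc2)[CH2:1][N:4]=[N:8][CH2:9]1`. That ring has six atoms, four carbons and two nitrogens, in the sequence C1, C5, C6, C9, N8, N4. C5 and C6 share the ring's carbon-carbon double bond, and C6 bears one hydrogen. N4 and N8 share the nitrogen-nitrogen double bond. C1 and C9 are methylene carbons: C1 links C5 to N4, and C9 links C6 to N8. As drawn, from left to right, this step is a retro-Diels-Alder loss of dinitrogen from a 3,6-dihydropyridazine to a diene.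

Two bonds break, C1-N4 and C9-N8. These are the two bonds that tie the nitrogens to carbon, and with both gone N4 and N8 leave as dinitrogen, `[N:4]#[N:8]`, in which N8-N4 rises to a triple bond. The four ring carbons stay joined as a chain, C1, C5, C6, C9. Along that chain C1-C5 rises to a double bond, C6-C9 rises to a double bond, and C5-C6 drops to a single bond. The new molecule is the open-chain diene `[CH2:9]=[CH:6][C:5](=[CH2:1])Oc1ccccc1`: its two new double bonds end in the methylene carbons C1 and C9, and the single bond between them joins C5, bearing the phenoxy group, to C6, bearing its hydrogen. The phenyl ring stands apart from these changes, and each hydrogen stays on its carbon.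

The geometries come from B3LYP-D3(BJ)/def2-SVP; the barriers, electronic energies in the gas phase, count from the reactant at its lowest located minimum. This step's barrier is 12.3 kcal/mol at M06-2X/def2-TZVP and 13.5 kcal/mol at ωB97M-V/def2-TZVP: it moves by +1.2 kcal/mol. For that change the class's median is +1.1 kcal/mol over 326 steps computed alike; eight of ten lie between +0.9 kcal/mol and +1.5 kcal/mol; this step lies inside that span. A next step of this class computed alike: its barrier at M06-2X/def2-TZVP plus the class's median, give or take 0.4 kcal/mol, is what to expect at ωB97M-V/def2-TZVP: it held in eight of ten or more of these steps. On this step itself 12.3 kcal/mol with the median added gives 13.4 kcal/mol, 0.1 kcal/mol from the 13.5 kcal/mol at ωB97M-V/def2-TZVP: within that allowance.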